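`CC(=O)OC[C:8]1=[CH:5][C@H:4](C)[S:3](=O)(=O)[CH2:9]1>>CC(=O)OC[C:8](/[CH:5]=[CH:4]/C)=[CH2:9].O=[S:3]=O`

`CC(=O)O[C:8]1=[CH:5][C@H:4](C)[S:3](=O)(=O)[CH2:9]1>>CC(=O)O[C:8](/[CH:5]=[CH:4]/C)=[CH2:9].O=[S:3]=O`

The two reactions shown share their class: either one, taken from left to right as drawn, is a cheletropic loss of sulfur dioxide from a 3-sulfolene to a diene.

The single change between the two structures is one methylene carbon: in the acetoxymethyl member it stands between C8 and the ester oxygen, and in the acetoxy member the ester oxygen is bonded straight to C8. The left-hand side of each reaction is one molecule, a five-membered ring of S3, C4, C5, C8 and C9, with two oxygens on S3, a methyl group on C4 and a double bond between C5 and C8. The right-hand side is two molecules: sulfur dioxide, which holds S3, and an open-chain diene. In both members C4-S3 and C9-S3 break, so S3 has no carbon neighbour on the right-hand side and the ring is gone. C4-C5 rises to a double bond, drawn trans, C8-C9 rises to a double bond, and C5-C8 drops to a single bond. The changed group sits on C8 on each side of both reactions. C8 is itself an atom whose bonds change, and it stands next to C9, whose bond to S3 breaks. The ester oxygen is two bonds from C8 in the acetoxymethyl member and one bond from it in the acetoxy member.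

One definition serves both members: right-hand side less left-hand side, taken between the separate, relaxed molecules of the two sides; lower means further towards the negative; at 1.0 kcal/mol or less apart, two reaction energies are too close to call; the four numbers rest on the structures optimised in the gas phase; the reaction energies compared are electronic ones, from the single level B3LYP-D3(BJ)/def2-SVP. In the gas phase the reaction energy of the acetoxymethyl member is 8.8 kcal/mol and that of the acetoxy member 6.9 kcal/mol, so that the acetoxy member lies 1.9 kcal/mol lower. Taken in a conductor-like polarizable continuum model of toluene, the reaction energy is 10.6 kcal/mol in the acetoxymethyl member's case and 8.6 kcal/mol in the acetoxy member's; the acetoxy member's reaction energy is the lower of the two, by 2.0 kcal/mol. The difference, the acetoxy member's reaction energy less the acetoxymethyl member's, is what a formal exchange would cost or give: the acetoxy member's reaction forwards together with the acetoxymethyl member's backwards. The shifts from the gas phase to the conductor-like model of toluene are +1.8 kcal/mol (the acetoxymethyl member) and +1.7 kcal/mol (the acetoxy member); the difference was -1.9 kcal/mol and becomes -2.0 kcal/mol: a change of 0.1 kcal/mol. For this class the count runs over 365 pairs, which draw on 285 reactions: a reaction energy shifts by 1.7 kcal/mol in the median, a difference by 0.2 kcal/mol (sizes only); eight in ten differences change by 0.5 kcal/mol at most; a lower member can be named in the gas phase in 269 pairs: in the conductor-like model of toluene the same member is lower in 262, the other in none, and the call is too close in 7; that count includes this pair. On a further pair from this class, carry the difference in the gas phase over unchanged; eight times out of ten the difference in the conductor-like model of toluene lies within 0.5 kcal/mol of that; in 262 of the 269 ranked pairs the lower member stays the same; single reaction energies are shifted at least twice as much, 1.7 kcal/mol against 0.2 kcal/mol in the median; whether the continuum model is right in itself, these counts do not say. Held against that rule, this pair's difference changes by 0.1 kcal/mol, within the rule's 0.5 kcal/mol; in the gas phase as in the conductor-like model of toluene, the lower reaction energy belongs to the acetoxy member.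

How often such an estimate holds was counted on some computed cases of the class; for further cases it may hold less often.

B3LYP-D3(BJ)/def2-SVP puts the gas-phase reaction energies too low: on the same geometries ωB97M-V/def2-TZVP gives +17.7 kcal/mol for the acetoxymethyl member and +17.0 kcal/mol for the acetoxy member. By those values the two reaction energies are too close to rank. In toluene, by the same solvent shifts as above, they become +19.5 kcal/mol for the acetoxymethyl member and +18.7 kcal/mol for the acetoxy member, so there the two reaction energies are too close to rank.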